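What sits on the reacting atoms, you can read straight off the drawing: `CO[C:7]1=[CH:1]C[CH:3]=[CH:5]1.N#C[C:4]#[C:2]C#N>>CO[C:7]1=[CH:5][C@@H:3]2C[C@H:1]1[C:4](C#N)=[C:2]2C#N`. As drawn, from left to right, this step is a Diels-Alder reaction with an alkyne as the dienophile.

Start with the left-hand molecule, `CO[C:7]1=[CH:1]C[CH:3]=[CH:5]1`. What is it? A five-membered carbon ring with two carbon-carbon double bonds, C1-C7 and C5-C3, joined by the single bond C7-C5. A methylene carbon closes the ring between C1 and C3. Where is the methoxy group? On C7, which is bonded to the diene end C1 and to C5. The two ends of the diene, C1 and C3, each bear one hydrogen and are each bonded to the methylene carbon. C5 bears one hydrogen.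

Now the other molecule, `N#C[C:4]#[C:2]C#N`. This is the alkyne: C4 and C2 share the triple bond, and each of them bears one cyano group.

Which bonds change? Two new bonds form, C1-C4 and C3-C2. C1-C7 drops to a single bond, and so does C5-C3. C7-C5 rises to a double bond. C4-C2 drops from a triple bond to a double bond. At the saddle point the reacting atoms form a ring of six atoms.

What is new in the product? A six-membered ring runs through C1, C4, C2, C3, C5 and C7, and the methylene carbon links C1 and C3 as a bridge. C4 and C2 each keep their cyano group, C7 keeps its methoxy group, and C1, C3 and C5 each keep their hydrogen.

Counted from the separated molecules: electronic energies, gas phase, geometries from B3LYP-D3(BJ)/def2-SVP throughout. This step's barrier is 9.7 kcal/mol at M06-2X/def2-TZVP and 9.0 kcal/mol at ωB97M-V/def2-TZVP: it moves by -0.7 kcal/mol. Of its class 78 steps are computed alike: for them that move has a median of +0.1 kcal/mol, and eight of ten lie between -0.5 kcal/mol and +0.7 kcal/mol: this step lies under the lower end of that span. A small median move, +0.1 kcal/mol: what counts on a next step of this class computed alike is the allowance, 0.6 kcal/mol around the barrier at M06-2X/def2-TZVP with the median added: it held in eight of ten or more of these steps. This step's own sum, 9.8 kcal/mol, misses its barrier at ωB97M-V/def2-TZVP by 0.8 kcal/mol: more than the allowance; with nothing added the two barriers lie 0.7 kcal/mol apart; this step is itself among the 78 steps counted.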